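I start at the reactant end of the path, with the two partners as drawn. One partner is the ring `C[c:11]1[n:5][n:2][cH:3][n:9][n:6]1`. It has six ring atoms, four nitrogens and two carbons. C11 carries the methyl group. C3 carries a hydrogen. These two carbons stand opposite each other in the ring, with N5 and N2 on one side and N6 and N9 on the other. The second partner is `O=C(C(F)(F)F)[CH:8]=[CH2:4]`. Its double bond joins C8, which carries the trifluoroacetyl group, to C4, the methylene end.

Now I read the product, `C[C@:11]12[N:5]=[N:2][C@H:3]([N:9]=[N:6]1)[C@H:8](C(=O)C(F)(F)F)[CH2:4]2`, atom by atom. C11 has four neighbours: the methyl carbon, N5, N6 and C4. C3 has four as well: its hydrogen, N2, N9 and C8. So two bonds form, C11-C4 and C3-C8. Three bridges of two atoms now link C11 and C3. The first bridge is N5 and N2, the second is N6 and N9, and the third is C8 and C4. The methylene end has gone to the methyl-bearing carbon. The trifluoroacetyl group stays as it was, on C8.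

The rest of the change I take from the drawing too. C4-C8 drops to a single bond. C11-N5, N2-C3, C11-N6 and N9-C3 each drop to a single bond. N5-N2 and N6-N9 each rise to a double bond. That is nine bonds to keep in view, and I settle on the two new ones as my guide.

Three things are open. Where on the path does the transition state lie? How high is it? Do C11-C4 and C3-C8 change together or one after the other?

To answer these I need my conventions. The level is B3LYP-D3(BJ)/def2-SVP in the gas phase and the energies are given in electronic energy, unless something else is named; a barrier is counted from the complex of the two partners. Also, by bond order is meant the Wiberg bond order in the IAO basis.

I begin with the two pairs of carbons that have to meet, C11 with C4 and C3 with C8. In the calculation, 3% into the stretch of the path in which the bonds change, the electronic energy at B3LYP-D3(BJ)/def2-SVP in the gas phase stands at 6.0 kcal/mol above the complex of the two partners; C11-C4 is 2.57 Å long (bond order 0.07), C3-C8 is 2.66 Å long (0.05).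

Next I go to the top of the climb and take up its place on the path. Here the transition state comes at 53% of the stretch of the path in which the bonds change, and judged by how far the bond changes have come, the transition state is central.

Now its height. The computed climb comes out as a barrier in electronic energy above the complex of the two partners at B3LYP-D3(BJ)/def2-SVP in the gas phase that comes to 16.1 kcal/mol. Right beside it I set a barrier in electronic energy above the complex of the two partners at ωB97M-V/def2-TZVP//B3LYP-D3(BJ)/def2-SVP in the gas phase that comes to 18.6 kcal/mol.

I turn to the two new bonds and their timing. Along the computed path, C11-C4 reaches half of its change at 57% of the stretch of the path in which the bonds change, and C3-C8 reaches half of its change at 62% of that stretch.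

One more thing to settle: how many stages are there between the two ends? In the calculation, the path has a single stage.

My eye goes to the same two pairs of carbons one more time, now at the product end of the stretch. On the computed path, 99% into the stretch of the path in which the bonds change, the electronic energy at B3LYP-D3(BJ)/def2-SVP in the gas phase stands at 9.1 kcal/mol below the complex of the two partners; C11-C4 is 1.61 Å long (bond order 0.90), C3-C8 is 1.70 Å long (0.85).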